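Look at the two molecules as drawn, and start with what sits on the atoms that react. In `Cl[C:6]#[N+:7][O-:1]`, a chlorine atom sits on C6, and C6 is triply bonded to N7, which carries the formal positive charge and bears O1, with the formal negative charge. In `C[C:9](C(F)(F)F)=[O:8]`, C9 carries a methyl group and a trifluoromethyl group and is doubly bonded to O8. Those are the two partners, and the whole reaction reads `Cl[C:6]#[N+:7][O-:1].C[C:9](C(F)(F)F)=[O:8]>>C[C@@:9]1(C(F)(F)F)[O:1][N:7]=[C:6](Cl)[O:8]1`. As drawn, from left to right, this step is a 1,3-dipolar cycloaddition of a nitrile oxide to a carbonyl group.

What must you do to get from the left side to the right? Two new bonds are needed, and you can read both off the labels. C6-O8 forms, joining the carbon of the nitrile oxide to the oxygen of the carbonyl group. O1-C9 forms, joining the oxygen of the nitrile oxide to the carbonyl carbon. Which bonds give something up? O8-C9 drops to a single bond. C6-N7, a triple bond on the left, is drawn as a double bond on the right. And the formal charges? Neither N7 nor O1 bears one in the product as drawn. What do you see at the saddle point? There the reacting atoms form a ring of five atoms: C6, N7, O1, C9 and O8. Nothing leaves, so every atom of both partners ends up in one molecule. What is new in it? A ring, closed by C6-O8 and O1-C9. C9 now bears four single bonds, to the methyl group, the trifluoromethyl group, O1 and O8, and C6 keeps its chlorine.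

On geometries from B3LYP-D3(BJ)/def2-SVP throughout: electronic energies in the gas phase, with barriers from the separated molecules. Between B3LYP/def2-SVP and B3LYP-D3(BJ)/def2-SVP this step's barrier moves by -5.4 kcal/mol: from 9.8 kcal/mol to 4.4 kcal/mol. Among the 42 steps of its class computed alike the median move is -5.4 kcal/mol; between -6.5 kcal/mol and -4.8 kcal/mol lie eight of ten: this step lies inside that span. Add the class's median to a barrier at B3LYP/def2-SVP: in eight of ten or more of these steps the sum lay within 1.1 kcal/mol of the barrier at B3LYP-D3(BJ)/def2-SVP; on a next step of the class allow for as much. For this step the sum is 4.4 kcal/mol and the barrier at B3LYP-D3(BJ)/def2-SVP 4.4 kcal/mol: 0.0 kcal/mol apart, within the allowance; taken as it is, the barrier at B3LYP/def2-SVP misses that at B3LYP-D3(BJ)/def2-SVP by 5.4 kcal/mol; this step is itself among the 42 steps counted.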